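What could the forecaster see? The structures and the list of changing bonds. What not? Any number from the calculation. I start where it started, and I put the step down as drawn: `O=[C:4]=[C:7](C1OCCO1)/[CH:8]=[CH:2]\[CH:6]=[CH2:5]>>O=[C:4]1[CH2:5][CH:6]=[CH:2][CH:8]=[C:7]1C1OCCO1`

The step drawn here, read from left to right, is a six-electron ring closure of a dienylketene to a cyclohexa-2,4-dienone.

I read the chain atom by atom. C4 carries the oxygen and is double bonded to C7. C7 bears the dioxolane ring and is joined to C8. C8 is double bonded to C2. C2 is joined to C6, and C6 is double bonded to the methylene end, C5. One bond forms: C4-C5, and it closes a six-membered ring. C4-C7, C8-C2 and C6-C5 each drop to a single bond. C7-C8 and C2-C6 each rise to a double bond. That much is plain from the drawing.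

Now the forecaster's reasoning. The forecaster reasoned that the ketene carbon would be a special end of the chain. The forecaster thought that the in-plane pi bond of the carbonyl could take up the new sigma bond with less twisting than an ordinary triene end would need. The forecaster mistakenly argued that the carbon-oxygen bond should gain strength as the ketene becomes a ketone, when in fact that bond lengthens and weakens. On the forecaster's reasoning, closure should therefore be much easier than in a hydrocarbon triene. The forecaster judged that the dioxolane ring on C7 should change this picture very little. A strongly exothermic step was expected. The forecaster concluded that the barrier should sit in the range usual for ketene ring closures. The forecaster inferred that the transition state should resemble the reactant and have a long forming bond.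

I turn to the calculation now. First, the convention. Unless something else is named, an energy here is an electronic energy at ωB97M-V/def2-TZVP on geometries from B3LYP-D3(BJ)/def2-SVP in the gas phase, and a barrier is counted from the reactant at its lowest located minimum.

I take the overall energy of the step. Between the two sides stands a -27.6 kcal/mol reaction energy in electronic energy between the separate, relaxed molecules of the two sides at ωB97M-V/def2-TZVP//B3LYP-D3(BJ)/def2-SVP in the gas phase.

Next I check the stationary point at the pass: it has a single imaginary frequency of 469i cm-1. The climb to it comes out as a barrier of 13.7 kcal/mol in electronic energy above the reactant at its lowest located minimum at ωB97M-V/def2-TZVP//B3LYP-D3(BJ)/def2-SVP in the gas phase. The blind forecast of 12.0 kcal/mol for the barrier in electronic energy above the reactant at its lowest located minimum at ωB97M-V/def2-TZVP//B3LYP-D3(BJ)/def2-SVP in the gas phase came out 1.7 kcal/mol too low, which counts as a hit.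

Now the new bond. The path ends with a C4-C5 distance of 1.53 Å at the product end of the path. Going back along the path, I meet a C4-C5 distance of 2.22 Å at the transition state. The forecast of 2.25 Å for C4-C5 came out 0.03 Å too long, which counts as a hit.

I want the electrons next. Bond orders are Wiberg bond orders in the IAO basis and charges are IAO charges, at B3LYP-D3(BJ)/def2-SVP. On the ketene carbon I find 0.45 e on C4 at the reactant end of the path and 0.39 e on C4 at the transition state. The methylene end has -0.29 e on C5 at the reactant end of the path and -0.33 e on C5 at the transition state.

Then the bonds, one at a time. The closing bond shows a C4-C5 bond order of 0.29. Along the chain I read a C7-C8 bond order of 1.26 and a C2-C6 bond order of 1.26. Then come a C4-C7 bond order of 1.42, a C8-C2 bond order of 1.57 and a C6-C5 bond order of 1.60. C4-C5 has covered 28% of the way to its product bond order. Along the path the bonds change in one stage.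

As to where the pass lies on the path, the blind forecast that the transition state would be early holds: this is an early transition state.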